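How do the bonds change when the two molecules in `Fc1c(F)c(F)c([C:3]#[CH:6])c(F)c1F.C[BH:1]C>>C[B:1](C)[C:3](c1c(F)c(F)c(F)c(F)c1F)=[CH2:6]` react, and how high is the barrier of this step?

Three bonds are drawn as changing: C3-B1 and C6-H1 form, and B1-H1 breaks. As drawn, from left to right, this step is a hydroboration of an alkyne by a free monomeric borane, boron and hydrogen adding to one side over four centres.

Take the alkyne, `[CH:6]#[C:3]c1c(F)c(F)c(F)c(F)c1F`. Its triple bond joins C3 and C6. C3 is the inner carbon of that bond and carries a six-membered benzene ring, while C6 is the terminal carbon and carries one hydrogen. Five fluorine atoms stand on the ring: one on each of the two carbons next to the carbon bonded to C3, one on each of the two carbons beyond those, and one on the carbon opposite.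

The other molecule, `C[BH:1]C`, is dimethylborane, drawn as a single monomer. Its boron, B1, has three bonds: two to methyl groups and one to H1, its only hydrogen. Both molecules are neutral as drawn, and the product is neutral too, with no formal charge on any atom.

The two atoms of the bond that breaks end up on different carbons of the alkyne. The new C3-B1 bond places boron on the carbon that bears the fluorinated ring, and the new C6-H1 bond places H1 on the terminal carbon. In the product, `[CH2:6]=[C:3]([B:1](C)C)c1c(F)c(F)c(F)c(F)c1F`, C3-C6 is a double bond, C3 bears the ring and the dimethylboryl group, and C6 bears two hydrogens.

Both barriers start from the separated molecules; B3LYP-D3(BJ)/def2-SVP is the level of geometries, harmonic frequencies and energies alike; the gases are ideal, 1 atm each, 298.15 K; in this class two molecules meet at the saddle point. A free energy of activation holds more than the electronic barrier: the changes in zero-point energy and thermal enthalpy, and the entropy change times minus the temperature. This step's barrier is 2.6 kcal/mol in electronic energy and 16.5 kcal/mol in free energy: a correction of +13.9 kcal/mol. The entropy term alone comes to +12.9 kcal/mol: at the saddle point two molecules move as one unit, and free motion has turned into vibration. Four in five corrections among 126 counted steps of this class fall between +11.2 kcal/mol and +14.2 kcal/mol; the median is +12.8 kcal/mol; the step told here lies inside that range. The electronic barrier of a further step, raised by 12.8 kcal/mol, estimates the barrier in free energy; the margin, 1.6 kcal/mol, was enough for at least four in five counted steps. Tried on this step: 2.6 kcal/mol and 12.8 kcal/mol add up to 15.4 kcal/mol; the calculation gives 16.5 kcal/mol: 1.1 kcal/mol off, inside the margin.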